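In `[CH2:3]=[S+:1][O-:2].FC(F)[C:7]1=[CH:6]CCC1>>FC(F)[C@@:7]12CCC[C@@H:6]1[O:2][S:1][CH2:3]2` two bonds have to be made, C3-C7 and O2-C6, and none is drawn as broken. As drawn, from left to right, this step is a 1,3-dipolar cycloaddition of a sulfine (a thiocarbonyl oxide) to an alkene. The group on the reacting carbon of the ring sits under the dipole's middle atom, and the ring that holds the reacting double bond points away from that atom. The sulfine is a chain of three atoms: the methylene end C3, doubly bonded to S1, which carries the formal positive charge, and O2, which carries the formal negative charge. Its partner is a five-membered carbocycle holding the double bond C7-C6. C7 bears a difluoromethyl group and a ring methylene, and C6 bears one hydrogen and a ring methylene. The new bond C3-C7 joins the methylene end to the carbon with the difluoromethyl group, and the new bond O2-C6 joins the oxygen to the carbon with the hydrogen. C3-S1 drops to a single bond, and C7-C6 drops to a single bond. The product carries no formal charges. Its new five-membered ring runs through C7, C6, O2, S1 and C3 and is fused to the carbocycle along C7-C6. In the product, C7 has four carbon neighbours, and C6 has oxygen, hydrogen and two carbon neighbours. Both are drawn as stereocentres of defined configuration. Barriers are heights above the separated molecules; one level serves throughout, B3LYP-D3(BJ)/def2-SVP, and the energies are electronic; nothing was optimised in a solvent model: the gas-phase geometries are kept, and the energy in such a model is computed on them as they are. From the gas phase to a conductor-like polarizable continuum model of acetonitrile this step's barrier goes from 6.1 kcal/mol to 8.5 kcal/mol; that makes a shift of +2.4 kcal/mol. Among the steps counted for the class, 492 in all, the shift of the barrier has +2.5 kcal/mol as its median and +1.2 kcal/mol to +3.6 kcal/mol as the span of eight in ten; this step, itself not counted, lies within that span. With a further step of the class in view, the estimate of the barrier in the conductor-like model of acetonitrile is the value in the gas phase plus 2.5 kcal/mol; the margin on that is 1.3 kcal/mol, the farthest that the span runs from its median; that margin is on the change of medium alone; at 1.3 kcal/mol the margin is over half of the median's 2.5 kcal/mol: the rule says which way the barrier shifts rather than how far. On the present step 6.1 kcal/mol plus 2.5 kcal/mol comes out at 8.6 kcal/mol; the barrier computed in the conductor-like model of acetonitrile is 8.5 kcal/mol, and that leaves 0.1 kcal/mol, inside the margin; with nothing added the gap would be 2.4 kcal/mol. The def2-SVP basis is too small for the bonds of oxidised sulfur. For steps of this kind the more reliable ωB97M-V/def2-TZVP puts the gas-phase barrier about 12 kcal/mol higher than B3LYP-D3(BJ)/def2-SVP does, which would make it about 18 kcal/mol for this step.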